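How does `[C-:5]#[N+:6][CH2:9]C(=O)OCC` rearrange to `CCOC(=O)CC#N`, how high is the barrier, and what does the transition state look like?

On seeing the structures the forecaster thought that C9 would migrate from N6 to C5 inside one molecule through a roughly triangular arrangement. As drawn, C9 is a methylene carbon that bears the ester group and is bonded to N6, and N6 is triple-bonded to the terminal carbon C5. In the product the same methylene carbon is bonded to C5, so C9-C5 forms and C9-N6 breaks in the same step.

The forecaster reasoned that the cost of the shift would lie in the bridged geometry, with long, partial bonds to both ends of the triple bond and poorly directed overlap. The forecaster argued that C9 would carry some carbocation-like character at that point, and that the neighbouring ester group should destabilise this somewhat. The barrier should therefore sit close to that of simple alkyl isocyanides, perhaps marginally above it. The forecaster reasoned that an exothermic shift should leave C9-N6 shorter than C9-C5 at the transition state, with C9-N6 stretched well beyond a single bond. The forecaster judged that both partial bonds would be comparably stretched and that C9 would lie roughly midway between N6 and C5. The transition state should thus be central.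

Now the calculation. Unless something else is named, an energy here is a free energy (harmonic, 1 atm) at ωB97M-V/def2-TZVP on geometries from B3LYP-D3(BJ)/def2-SVP in the gas phase, and a barrier is counted from the reactant at its lowest located minimum. The optimised saddle point has a single imaginary frequency of 426i cm-1, and the path has a single stage. The rearrangement faces a barrier in free energy (harmonic, 1 atm) above the reactant at its lowest located minimum at ωB97M-V/def2-TZVP//B3LYP-D3(BJ)/def2-SVP in the gas phase that comes to 36.5 kcal/mol. The blind forecast of 38.0 kcal/mol for the barrier in free energy (harmonic, 1 atm) above the reactant at its lowest located minimum at ωB97M-V/def2-TZVP//B3LYP-D3(BJ)/def2-SVP in the gas phase came out 1.5 kcal/mol too high, which counts as a hit. For the overall shift the calculation gives a reaction energy of -21.2 kcal/mol in free energy (harmonic, 1 atm) between the separate, relaxed molecules of the two sides at ωB97M-V/def2-TZVP//B3LYP-D3(BJ)/def2-SVP in the gas phase.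

Next come the two changing bonds. The breaking bond shows a C9-N6 distance of 1.41 Å at the reactant end of the path and a C9-N6 distance of 1.80 Å at the transition state. The forecast of 1.78 Å for C9-N6 came out 0.02 Å too short, which counts as a hit. On the new bond, the computed path has a C9-C5 distance of 1.46 Å at the product end of the path and a C9-C5 distance of 1.79 Å at the transition state. The forecast of 1.85 Å for C9-C5 came out 0.06 Å too long, which counts as a hit.

The electronic side of the step remains. Bond orders are Wiberg bond orders in the IAO basis and charges are IAO charges, at B3LYP-D3(BJ)/def2-SVP. The nitrogen atom carries a charge of -0.12 e on N6 at the reactant end of the path and a charge of -0.20 e on N6 at the transition state, and the terminal carbon carries a charge of -0.07 e on C5 at the reactant end of the path and a charge of -0.05 e on C5 at the transition state. The saddle point itself has a bond order of 0.52 for C9-C5 and a bond order of 0.49 for C9-N6. In terms of progress, C9-C5 has made 48% of its change in bond order, and C9-N6 has made 53% of its change in bond order. The two forming and breaking bonds have made 51% of their change in bond order on average, with a synchronicity of 0.95 at the transition state. Concerning the character of the saddle point, the blind forecast that the transition state would be central holds: this is a central transition state.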